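Acetaldehyde and acetylene are set to give an alkynyl ketone and dihydrogen: `C[CH:5]=O.C#[CH:4]>>C#[C:4][C:5](C)=O.[H][H]`. How high is the barrier, and what is the reaction energy? The answer is wanted in the following convention. The RGD1 data set gives the saddle point and the energies: electronic energies at B3LYP-D3/TZVP in the gas phase, each side as the set optimised it, each molecule on its own. Ours, on the set's geometries, are the bond orders (Wiberg, IAO basis) and the IAO charges, at B3LYP-D3(BJ)/def2-SVP. The set assigned the saddle point to this reaction with a trained classifier, and it reports no path followed from it at a DFT level.

Which bonds change? In the reactants H5 sits on the carbonyl carbon C5, and H4 sits on the alkyne carbon C4. In the products C5 is bonded to C4, and H4 and H5 are bonded to each other. Two bonds break, C5-H5 and C4-H4. Two bonds form, C5-C4 and H5-H4.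

What shape does the saddle point have? The reacting atoms C5, H5, H4 and C4 form a ring of four atoms. The optimised structure has 1.00 Å for H5-H4 and 1.89 Å for C5-C4 and 1.46 Å for C5-H5 and 1.42 Å for C4-H4 at the transition state.

How far has each bond changed in this one picture? For the two bonds to hydrogen that break: C5-H5 has made 55% of its change in bond order, and C4-H4 has made 66% of its change in bond order. For the two that form: C5-C4 has made 46% of its change in bond order, and H5-H4 has made 33% of its change in bond order.

How does the breaking of the bonds to hydrogen compare with the making of dihydrogen? On this point, at the transition state, C5-H5 is further along than H5-H4, and at the transition state, C4-H4 is further along than H5-H4.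

Where does the saddle point lie between the two sides? Over the whole ring, the four forming and breaking bonds have made 50% of their change in bond order on average at the transition state, and this is a central transition state.

How high is the climb? The calculation finds an 80.9 kcal/mol barrier above the separate reactants.

How do the two sides stand in energy? The computed result is a 7.5 kcal/mol reaction energy.

What does the back reaction face? For the ketone and dihydrogen there is a 73.3 kcal/mol reverse barrier above the separate products.

In short: a barrier of 80.9 kcal/mol above the separate reactants at B3LYP-D3/TZVP; a reaction energy of 7.5 kcal/mol at B3LYP-D3/TZVP.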